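Question: in the step `c1ccc(/[CH:7]=[CH:8]/[CH:2]=[CH:1]/COC[CH:4]=[CH2:3])nc1>>c1ccc([C@@H:7]2[CH2:3][C@@H:4]3COC[C@@H:1]3[CH:2]=[CH:8]2)nc1`, which bonds change between which atoms, what does each reacting atom bear, and what barrier does the calculation give?

The step drawn here, read from left to right, is an intramolecular Diels-Alder reaction.

A pyridine ring sits on C7, attached through the ring carbon next to its nitrogen, and C7 carries one hydrogen as well. C8 and C2 each carry one hydrogen and no other group. C1 carries one hydrogen and a methylene group; that methylene is bonded to an ether oxygen, and the oxygen to a second methylene group, which is bonded to C4. C4 carries one hydrogen, and C3 is a methylene end with two hydrogens.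

The reactant is one open chain, and its only ring is the pyridine. C8-C7 and C1-C2 are the two double bonds of the diene, linked by the single bond C2-C8. C4-C3 is the double bond of the alkene, and a tether of three atoms, methylene, oxygen and methylene, links C1 to C4.

C1-C4 forms between one diene end and the alkene carbon that bears the tether. C7-C3 forms between the other diene end and the methylene end. In the same step, C8-C7, C1-C2 and C4-C3 each drop to a single bond, and C2-C8 rises to a double bond.

The product holds two new rings that share C1 and C4: an all-carbon six-membered ring, with its one double bond between C2 and C8, and a five-membered ring containing the ether oxygen. C7 is now a saturated ring carbon bearing the pyridine ring and one hydrogen, and C3 is a ring methylene.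

The geometries come from B3LYP-D3(BJ)/def2-SVP; the barriers, electronic energies in the gas phase, count from the reactant at its lowest located minimum. From B3LYP-D3(BJ)/def2-SVP to ωB97M-V/def2-TZVP this step's barrier goes from 21.8 kcal/mol to 25.2 kcal/mol: by +3.4 kcal/mol. For that change the class's median is +5.0 kcal/mol over 329 steps computed alike; eight of ten lie between +4.1 kcal/mol and +6.1 kcal/mol; this step lies under the lower end of that span. What to allow for on a next step of this class computed alike: 1.1 kcal/mol around the barrier at B3LYP-D3(BJ)/def2-SVP with the class's median added, as in eight of ten or more of these steps. On this step itself 21.8 kcal/mol with the median added gives 26.8 kcal/mol, 1.6 kcal/mol from the 25.2 kcal/mol at ωB97M-V/def2-TZVP: outside that allowance.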